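Bonds to make and break, read off the drawing: `C[C@H:8]([OH:1])[C:2](O)(O)[NH:9]O>>C[C@@H:8]([NH:9]O)[C:2](O)(O)[OH:1]` makes C8-N9 and C2-O1 and breaks C8-O1 and C2-N9. The steps of one class all share one pattern of changing bonds between the same elements; in this step a carbon-nitrogen bond forms, a carbon-oxygen bond forms, a carbon-nitrogen bond breaks and a carbon-oxygen bond breaks; the members are steps that start from one molecule, taken from two public data sets and computed anew. For the class it counts which bonds change and which of them share an atom, nothing else in the molecule; no member has more than 9 non-hydrogen atoms.

The reactant, `C[C@H:8]([OH:1])[C:2](O)(O)[NH:9]O`, is an open chain of three carbons with no ring and no formal charge. The methyl carbon is bonded to C8, and C8 is bonded to C2. C8 is a stereocentre carrying one hydrogen, the methyl group, the hydroxyl oxygen O1 and C2. C2 carries no hydrogen: its four neighbours are C8, N9 and two unlabelled hydroxyl groups. N9 carries one hydrogen and a hydroxyl group of its own. O1 stands on C8 and N9 stands on C2, and those two carbons are directly bonded, which gives one connected stretch of reacting atoms: O1, C8, C2, N9. At the saddle point, C8, O1, C2 and N9 form a ring of four atoms. The product, `C[C@@H:8]([NH:9]O)[C:2](O)(O)[OH:1]`, is an isomer of the reactant, also uncharged and open-chain. What is new in it: C8 now bears N9, with its hydrogen and hydroxyl group, and C2 now bears three hydroxyl groups, O1 being one of them. As drawn, C8 has the opposite configuration in the product.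

Both barriers count from the minimum at the reactant end of the path, at B3LYP-D3(BJ)/def2-SVP, with geometries and harmonic frequencies of that level, as an ideal gas at 298.15 K and 1 atm; in this class one molecule passes through the saddle point. To the electronic barrier are added the changes in zero-point energy and thermal enthalpy and the entropy term, which is minus the temperature times the change in entropy. This step's barrier: 80.2 kcal/mol in electronic energy, 74.7 kcal/mol in free energy; the correction is -5.5 kcal/mol. The entropy term alone comes to -1.3 kcal/mol: a single molecule keeps its translation and nearly all its rotation on the way to the saddle point. Among 104 steps of this class the correction runs from -5.5 kcal/mol to -2.4 kcal/mol in four cases of five, with -4.1 kcal/mol as its median; the step told here lies at the lower end of that range. The rule to carry over: electronic barrier less 4.1 kcal/mol gives the barrier in free energy, within 1.7 kcal/mol for at least four in five counted steps. Tried on this step: 80.2 kcal/mol with 4.1 kcal/mol taken off comes to 76.1 kcal/mol; the calculation gives 74.7 kcal/mol: 1.4 kcal/mol off, inside the margin.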